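The difluoromethyl member: `O=[C:6]([CH:5]=[N+:2]=[N-:8])[CH2:3]CC(F)F>>[N:8]#[N:2].O=[C:6]=[CH:5][CH2:3]CC(F)F`

The cyclobutyl member: `O=[C:6]([CH:5]=[N+:2]=[N-:8])[CH2:3]CC1CCC1>>[N:8]#[N:2].O=[C:6]=[CH:5][CH2:3]CC1CCC1`

Taken from left to right as drawn, the one reaction is a Wolff rearrangement and so is the other.

One group differs, and that's the whole change: the difluoromethyl member ends its chain in a difluoromethyl group, the cyclobutyl member in a cyclobutyl group, a four-membered ring bound through one ring carbon. The rest of these notes on the drawing goes for both members. Left-hand side: one molecule, a diazo ketone, with C6 as the carbonyl carbon, C5 between C6 and the diazo nitrogens N2 and N8, and C3 as the methylene carbon on the other side of C6. Right-hand side: two molecules, dinitrogen and a ketene. One bond forms, C3-C5; two break, C3-C6 and C5-N2. C6-C5 rises to a double bond, and that gives the ketene its carbon-carbon double bond. N2-N8 is drawn double on the left and triple on the right, in the free dinitrogen. Where the changed group sits: on each side it is bonded to the methylene carbon attached to C3, so one carbon stands between the group and C3. C5 and C6 lie beyond C3.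

For both members the reaction energy is taken between the separate, relaxed molecules of the two sides, right-hand side less left-hand side; a difference of 1.0 kcal/mol or less is too close to call; above that, the lower reaction energy is the more negative or less positive one; the reaction energies compared are electronic ones, from the single level B3LYP-D3(BJ)/def2-SVP; in the solvent model no structure is relaxed again: reactants and products stand as optimised in the gas phase.

In the gas phase the difluoromethyl member shows a reaction energy of -20.0 kcal/mol, the cyclobutyl member one of -21.4 kcal/mol: a difference of 1.4 kcal/mol, and the cyclobutyl member lies lower.

The difluoromethyl member's reaction energy in a conductor-like polarizable continuum model of acetonitrile amounts to -17.6 kcal/mol, the cyclobutyl member's to -18.5 kcal/mol; neither is named as the lower, since 0.9 kcal/mol is too close to call.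

Subtracting the difluoromethyl member's reaction energy from the cyclobutyl member's gives the energy of a formal exchange: the cyclobutyl member's reaction forwards, the difluoromethyl member's backwards.

The step from the gas phase to the conductor-like model of acetonitrile changes the reaction energy of the difluoromethyl member by +2.4 kcal/mol and that of the cyclobutyl member by +2.9 kcal/mol; the difference was -1.4 kcal/mol and becomes -0.9 kcal/mol: a change of 0.5 kcal/mol.

From 108 reactions of this class 135 pairs were formed and counted: signs aside, the median is 2.5 kcal/mol for a reaction energy's shift and 0.6 kcal/mol for a difference's change, and 1.0 kcal/mol bounds the change in eight pairs out of ten; ranking is possible in the gas phase for 63 pairs: in the conductor-like model of acetonitrile the ranking comes out the same in 50, opposite in none, too close to call in 13; that count includes this pair.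

On a further pair from this class, no correction is applied: the difference in the gas phase is taken over in the conductor-like model of acetonitrile, and eight times out of ten that misses by 1.0 kcal/mol or less; in 50 of the 63 ranked pairs the lower member stays the same; single reaction energies are shifted at least twice as much, 2.5 kcal/mol against 0.6 kcal/mol in the median; whether the continuum model is right in itself, these counts do not say.

The rule, applied to this pair, misses by 0.5 kcal/mol, within the 1.0 kcal/mol allowed; in the gas phase the lower reaction energy belongs to the cyclobutyl member; in the conductor-like model of acetonitrile the call is too close.

How often such an estimate holds was counted on some computed cases of the class; for further cases it may hold less often.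

On the same geometries the more reliable ωB97M-V/def2-TZVP gives gas-phase reaction energies of -32.2 kcal/mol for the difluoromethyl member and -32.3 kcal/mol for the cyclobutyl member. By those values the two reaction energies are too close to rank.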